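Which bonds have to be made here, and which have to give way? Put the reaction on the board with its labels, and you can read them off yourself: `C[N+:9](=[CH2:3])[N-:7]C(=O)C(F)(F)F.C[C:1]#[C:6]CC#N>>C[N:9]1[CH2:3][C:6](CC#N)=[C:1](C)[N:7]1C(=O)C(F)(F)F`.

Two bonds form: C3-C6 and N7-C1. Now look at the bonds that are already there. C3-N9 is a double bond on the left and drops to a single bond. C6-C1 is a triple bond on the left and stands as a double bond in the product. Does anything leave? No atom does, and the two molecules become one. Follow the atoms round and you get a ring of five: N9, C3, C6, C1 and N7. The methyl group stays on N9, the trifluoroacetyl group on N7, the methyl group on C1 and the cyanomethyl group on C6.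

As drawn, from left to right, this step is a 1,3-dipolar cycloaddition of an azomethine imine to an alkyne.

Where does the geometry come from? The saddle point and the minima on both sides were optimised at B3LYP-D3(BJ)/def2-SVP, and every other level you meet today is a single point on those geometries. That leaves you two questions. How high is the barrier at the geometry's own level? And what do the other levels give on the same structures?

Let's fix the convention: unless something else is named, barriers are counted from the separated molecules and given in electronic energy, in the gas phase, at B3LYP-D3(BJ)/def2-SVP.

At the geometry's own level, the calculation gives this step a 9.0 kcal/mol barrier above the separated molecules, in electronic energy at B3LYP-D3(BJ)/def2-SVP in the gas phase. Now take the single points, one level after another. The next one yields a 14.3 kcal/mol barrier above the separated molecules, in electronic energy at M06-2X/6-311+G(d,p)//B3LYP-D3(BJ)/def2-SVP in the gas phase. The last one yields a 12.7 kcal/mol barrier above the separated molecules, in electronic energy at PBE0-D3(BJ)/def2-TZVP//B3LYP-D3(BJ)/def2-SVP in the gas phase.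

What about the far end of the path, where your ring stands finished? Again start from the geometry's own level, which has a reaction energy of -61.9 kcal/mol between the separate, relaxed molecules of the two sides, in electronic energy at B3LYP-D3(BJ)/def2-SVP in the gas phase. The next level has a reaction energy of -58.7 kcal/mol between the separate, relaxed molecules of the two sides, in electronic energy at M06-2X/6-311+G(d,p)//B3LYP-D3(BJ)/def2-SVP in the gas phase. The last level has a reaction energy of -62.7 kcal/mol between the separate, relaxed molecules of the two sides, in electronic energy at PBE0-D3(BJ)/def2-TZVP//B3LYP-D3(BJ)/def2-SVP in the gas phase.

Back to the barrier, then, and write each level against the geometry's own. How large is the shift? With B3LYP-D3(BJ)/def2-SVP as the reference, M06-2X/6-311+G(d,p)//B3LYP-D3(BJ)/def2-SVP gives a barrier, counted from the separated molecules, that is 5.3 kcal/mol higher, in electronic energy in the gas phase. For the remaining level, with B3LYP-D3(BJ)/def2-SVP as the reference, PBE0-D3(BJ)/def2-TZVP//B3LYP-D3(BJ)/def2-SVP gives a barrier, counted from the separated molecules, that is 3.7 kcal/mol higher, in electronic energy in the gas phase.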